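Take the drawing and read off the groups on the reacting atoms: `CC(C)(C)[N+:1]([B-:4](F)(F)[CH2:2][CH:5]=[CH2:9])=[CH2:7]>>CC(C)(C)[N:1]([B:4](F)F)[CH2:7][CH2:9][CH:5]=[CH2:2]`. The step drawn here, read from left to right, is a transfer of the allyl group from boron to the imine carbon within the adduct of an allylborane with an imine, over a ring of six, giving an aminoborane. What does the reactant carry at nitrogen? N1 bears a tert-butyl group, a double bond to the methylene carbon C7 and a bond to B4, and it has the formal positive charge, while B4 has the formal negative one. What else sits on B4? Two fluorines and the methylene carbon C2 of the allyl group, whose chain runs on through C5, with its one hydrogen, to the terminal methylene carbon C9, and C9-C5 is drawn double. Which bonds change? C9-C7 forms and C2-B4 breaks. C9-C5 drops to a single bond, C5-C2 rises to a double bond, and N1-C7 drops to a single bond. And the product? The formal charges on N1 and B4 are gone, and B4 has three neighbours. From N1 a chain of four carbons runs through C7, C9, C5 and C2, and C2 is now its terminal methylene. Every barrier is taken from the reactant at its lowest located minimum; no structure was relaxed in a solvent model: each such model acts on the gas-phase geometries as they are; every barrier here is an electronic energy at B3LYP-D3(BJ)/def2-SVP. The path computed for this step runs through the boat saddle point, though the chair is lower in energy. For this step a barrier of 13.9 kcal/mol in the gas phase stands beside one of 15.7 kcal/mol in a conductor-like polarizable continuum model of toluene, and the shift is +1.8 kcal/mol. With 81 steps of this class counted, the median of the shifts is +1.2 kcal/mol, and +0.5 kcal/mol to +1.8 kcal/mol is the span of eight in ten; this step, itself counted, lies at the upper edge of that span. As for a further step of this class, the barrier in the conductor-like model of toluene is estimated as the one in the gas phase plus 1.2 kcal/mol; that estimate has a margin of 0.7 kcal/mol (so far does the span reach from its median); no error of a continuum model is in that margin, only the spread of the shift; with 0.7 kcal/mol of margin on 1.2 kcal/mol, eight cases of ten share the sign of the shift, while its size runs from +0.5 kcal/mol to +1.8 kcal/mol. With this step's own numbers the rule reads 13.9 kcal/mol plus 1.2 kcal/mol, or 15.1 kcal/mol; in the conductor-like model of toluene the calculation finds 15.7 kcal/mol, so that 0.6 kcal/mol lies between the two, inside the margin; the barrier in the gas phase, left as it is, lies 1.8 kcal/mol from the value computed in the conductor-like model of toluene.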